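Four bonds are at stake in `C[C:4]1=[CH:2][C@@H:1](OC(F)(F)F)[O:5]1>>C[C:4](/[CH:2]=[CH:1]/OC(F)(F)F)=[O:5]`: O5-C1, O5-C4, C2-C1 and C4-C2. O5-C1 breaks, and the step joins no two atoms that were apart in the reactant. O5-C4 rises to a double bond, C2-C1 rises to a double bond, and C4-C2 drops to a single bond. As drawn, from left to right, this step is a four-electron ring opening of a 2H-oxete. The reactant is a ring of four atoms, C1, C2, C4 and O5; C4 carries a methyl group, and C1 carries a hydrogen and the trifluoromethoxy group. With O5-C1 lost, the ring is open: the product is a chain in which O5 is the carbonyl oxygen on C4, and C1 carries the trifluoromethoxy group at the end of the C2-C1 double bond.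

The structures alone fix which bonds are involved; they carry no energy. The saddle point between these two structures and the minima on both sides were optimised at B3LYP-D3(BJ)/def2-SVP in the gas phase, and every other level in this account is a single point on those geometries. Three questions stay open. How high does the saddle point stand above the reactant at each level? How far do the numbers at the other levels differ from the number at the geometry's own level? And what energy separates the ring from the open chain at each level? Barriers are counted from the reactant at its lowest located minimum; unless something else is named they are given in electronic energy, in the gas phase, at B3LYP-D3(BJ)/def2-SVP.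

Four other levels stand beside the geometry's own, taken one method name after another and, within a name, one basis set after another. For the first of the four, set against B3LYP-D3(BJ)/def2-SVP, B3LYP/6-31G(d)//B3LYP-D3(BJ)/def2-SVP moves the barrier, counted from the reactant at its lowest located minimum, by 0.7 kcal/mol, which counts as about the same, both in electronic energy in the gas phase. For the second, which carries a different method name, set against B3LYP-D3(BJ)/def2-SVP, M06-2X/def2-TZVP//B3LYP-D3(BJ)/def2-SVP raises the barrier, counted from the reactant at its lowest located minimum, by 5.4 kcal/mol, both in electronic energy in the gas phase. A further method name enters with the last two levels, which share it and carry different basis sets. For the first of this pair, set against B3LYP-D3(BJ)/def2-SVP, ωB97X-D/def2-SVP//B3LYP-D3(BJ)/def2-SVP raises the barrier, counted from the reactant at its lowest located minimum, by 4.3 kcal/mol, both in electronic energy in the gas phase. For the second of the pair, set against B3LYP-D3(BJ)/def2-SVP, ωB97X-D/def2-TZVP//B3LYP-D3(BJ)/def2-SVP raises the barrier, counted from the reactant at its lowest located minimum, by 2.4 kcal/mol, both in electronic energy in the gas phase.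

The barriers themselves come next, in the same order, headed by the geometry's own level. With the saddle point and the minima on both sides kept as optimised at B3LYP-D3(BJ)/def2-SVP, the barrier in electronic energy above the reactant at its lowest located minimum in the gas phase comes to 17.9 kcal/mol at B3LYP-D3(BJ)/def2-SVP, 17.2 kcal/mol at B3LYP/6-31G(d), 23.3 kcal/mol at M06-2X/def2-TZVP, 22.2 kcal/mol at ωB97X-D/def2-SVP and 20.3 kcal/mol at ωB97X-D/def2-TZVP.

A second set of numbers belongs to the two ends of the step, the ring and the open chain, and it comes in the same order of levels. From the ring to the open chain, the calculation assigns the step a -26.1 kcal/mol reaction energy in electronic energy between the separate, relaxed molecules of the two sides at B3LYP-D3(BJ)/def2-SVP in the gas phase. For the first of the four other levels, the step carries a -26.4 kcal/mol reaction energy in electronic energy between the separate, relaxed molecules of the two sides at B3LYP/6-31G(d)//B3LYP-D3(BJ)/def2-SVP in the gas phase. The second brings a -22.0 kcal/mol reaction energy in electronic energy between the separate, relaxed molecules of the two sides at M06-2X/def2-TZVP//B3LYP-D3(BJ)/def2-SVP in the gas phase. The last two, which share a method name, carry a -22.4 kcal/mol reaction energy in electronic energy between the separate, relaxed molecules of the two sides at ωB97X-D/def2-SVP//B3LYP-D3(BJ)/def2-SVP in the gas phase and a -23.6 kcal/mol reaction energy in electronic energy between the separate, relaxed molecules of the two sides at ωB97X-D/def2-TZVP//B3LYP-D3(BJ)/def2-SVP in the gas phase.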